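Three bonds have to change in `COC(=O)C[C:9]1([N+:7](=[O:4])[O-:5])CC[CH2:6]1>>COC(=O)C[C:9]1=[CH:6]CC1.[N:7](=[O:4])[OH:5]`: H6-O5 has to be made, and H6-C6 and C9-N7 have to be broken. As drawn, from left to right, this step is a five-centre loss of nitrous acid from a nitroalkane.

Reading the left side, I see a substituted cyclobutane, a four-membered all-carbon ring. C9 is the ring carbon with two substituents: a nitro group, bound through N7, and a methylene that carries a methyl ester. C6 is the ring methylene next to C9, and H6 is one of its two hydrogens. In the nitro group as drawn, N7 has the formal plus charge, O4 is the doubly bonded oxygen, and O5 is the singly bonded oxygen with the formal minus charge. The right side has two separate molecules. One is a cyclobutene with the ester side chain on C9, and C6 there holds a single hydrogen. The other is nitrous acid, in which N7 has a double bond to O4 and a single bond to O5, and O5 holds the former H6. H6 passes from C6 to O5. N7 leaves C9 with both of its oxygens, and C6-C9 rises to a double bond. Neither product carries a formal charge.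

The energies are electronic, in the gas phase; one set of geometries, optimised at B3LYP-D3(BJ)/def2-SVP, serves both levels; a reaction energy is the difference between the separate, relaxed molecules of the two sides. From M06-2X/def2-TZVP to ωB97M-V/def2-TZVP this step's reaction energy goes from 26.8 kcal/mol to 26.7 kcal/mol: the reaction energy shifts by -0.1 kcal/mol. Over 94 counted steps of this class, the median shift is -0.6 kcal/mol, with eight of ten between -0.9 kcal/mol and -0.1 kcal/mol; this step, one of those counted, lies at the upper end of that span. For a further step in this class, take 0.6 kcal/mol off the value at M06-2X/def2-TZVP, and the result estimates that step's reaction energy at ωB97M-V/def2-TZVP, usually to within 0.5 kcal/mol (how far that span reaches from its median); it is the shift's spread that the margin measures: how near either level comes to the true value is another matter; 0.5 kcal/mol of margin on a median of 0.6 kcal/mol is more than half: what carries to a further step is the direction of the shift more than its size. Applied to this step, the rule turns 26.8 kcal/mol into 26.2 kcal/mol (less 0.6 kcal/mol); the calculation at ωB97M-V/def2-TZVP has 26.7 kcal/mol, 0.5 kcal/mol away, inside the margin; taken over unchanged, the value at M06-2X/def2-TZVP would lie 0.1 kcal/mol from the one at ωB97M-V/def2-TZVP: closer than the rule's estimate.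

How often such an estimate holds was counted on some computed cases of the class; for further cases it may hold less often.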